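The tert-butyl member: `CC(C)(C)C1([S@@H+:9][SiH2-:6])CC1>>CC(C)(C)C1([S:9][SiH3:6])CC1`. The 2-fluorophenyl member: `Fc1ccccc1C1([S@H+:9][SiH2-:6])CC1>>Fc1ccccc1C1([S:9][SiH3:6])CC1`. As drawn, from left to right, either reaction is a shift of a hydrogen from sulfur to silicon in the Lewis adduct of a silylene with a single thiol molecule, the second half of the insertion into the S-H bond, computed in the gas phase.

The single change between the two structures is the group on one ring carbon: a tert-butyl group in the tert-butyl member and a 2-fluorophenyl group in the 2-fluorophenyl member, whose fluorine stands on the benzene ring carbon next to the point of attachment. Each molecule is built on a cyclopropane ring of three carbons, two of them methylene groups. The third carbon bears the varied group and a sulfur atom. In each reactant this sulfur, S9, is bonded to the ring carbon, to the silicon atom Si6 and to the hydrogen H9, and it carries a formal positive charge. Si6 carries a formal negative charge and has two further hydrogens. In both reactions the Si6-H9 bond forms and the S9-H9 bond breaks. The varied group sits on neither of these atoms: its ring carbon is bonded to S9, which places the group next to an atom that loses a bond. Each product has no formal charges: S9 is bonded to the ring carbon and to Si6, and Si6 bears three hydrogens, the former H9 among them.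

Both members' barriers are counted from the reactant at its lowest located minimum; the barriers are given at B3LYP-D3(BJ)/def2-SVP, in the gas phase, all of them; each structure is optimised at B3LYP-D3(BJ)/def2-SVP, and the harmonic frequencies are computed on it at the same level; no lower barrier is named where the two lie within 1.0 kcal/mol; for the free energies every molecule counts as an ideal gas at 1 atm and 298.15 K. In electronic energy the calculation gives 17.5 kcal/mol for the tert-butyl member and 16.3 kcal/mol for the 2-fluorophenyl member: the two lie 1.2 kcal/mol apart, and the 2-fluorophenyl member has the lower barrier. In free energy one finds a barrier of 15.2 kcal/mol for the tert-butyl member and of 14.3 kcal/mol for the 2-fluorophenyl member; the gap, 0.9 kcal/mol, is too close to call. The change from electronic energy to free energy moves the tert-butyl member's barrier by -2.3 kcal/mol and the 2-fluorophenyl member's by -2.0 kcal/mol: the gap (the 2-fluorophenyl member's barrier less the tert-butyl member's) goes from -1.2 kcal/mol to -0.9 kcal/mol and so moves by 0.3 kcal/mol. Over 123 counted pairs, made of 117 reactions of this class, a barrier's move has a median size of 2.3 kcal/mol, a gap's move one of 0.4 kcal/mol, and eight of ten gaps move by no more than 0.9 kcal/mol; 50 of the pairs have a gap that is called in electronic energy: in free energy the order is kept in 41 of these, turned round in none and too close to call in 9; the class's count takes in this pair too. Turning to a further pair of the class, the gap in free energy is usually found within 0.9 kcal/mol of the gap in electronic energy; against a gap's 0.4 kcal/mol, a barrier's own median move is 2.3 kcal/mol: twice as much or more; what is counted is what the change of the kind of energy does to a pair's gap, not the error of the harmonic treatment. The gap of this pair moves by 0.3 kcal/mol, which lies within the 0.9 kcal/mol that covers eight cases of ten; and the order that is called in electronic energy cannot be called in free energy.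

How often such an estimate holds was counted on some computed cases of the class; for further cases it may hold less often.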